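Around the reacting atoms of `O=[S:4]1(=O)[CH2:1][C:6](Br)=[C:8](C(F)(F)F)[CH2:7]1>>O=[S:4]=O.FC(F)(F)[C:8]([C:6](Br)=[CH2:1])=[CH2:7]`, the drawing shows the sulfur S4 bonded to two oxo oxygens and to two methylene groups, C1 and C7. C1 is attached to C6, which bears a bromine atom, and C7 is attached to C8, which bears a trifluoromethyl group. As drawn, from left to right, this step is a cheletropic loss of sulfur dioxide from a 3-sulfolene to a diene. The left side holds one molecule, `O=[S:4]1(=O)[CH2:1][C:6](Br)=[C:8](C(F)(F)F)[CH2:7]1`, a five-membered ring of one sulfur and four carbon atoms. Its one carbon-carbon double bond, C6-C8, lies between the two substituted carbons, and neither of these carbons carries a hydrogen. The right side holds two molecules: sulfur dioxide, `O=[S:4]=O`, where S4 is bonded to its two oxygens alone, and the open-chain diene `[CH2:1]=[C:6](Br)[C:8](=[CH2:7])C(F)(F)F`. Two bonds break, C1-S4 and C7-S4, one on each side of the sulfur. The carbon skeleton is then a chain with a methylene end at C1 and another at C7. C1-C6 rises to a double bond. C8-C7 rises to a double bond as well. C6-C8 drops to a single bond, which joins the two double bonds of the diene. The product side holds no bond between carbon atoms that were unconnected on the left: the new double bonds lie along existing carbon-carbon links. One set of geometries, optimised at B3LYP-D3(BJ)/def2-SVP, serves both levels; reaction energies are differences between the separate, relaxed molecules of the two sides; the energies are electronic, in the gas phase. From B3LYP/def2-SVP to B3LYP-D3(BJ)/def2-SVP this step's reaction energy goes from -2.1 kcal/mol to 4.4 kcal/mol, a shift of +6.5 kcal/mol; the reaction energy's sign turns between the two levels. In this class, with 493 steps counted, the same change of level shifts the reaction energy by +7.6 kcal/mol in the median, by +6.3 kcal/mol to +10.1 kcal/mol in eight of ten; this step, one of those counted, lies inside that span. For a further step in this class, the estimate of the reaction energy at B3LYP-D3(BJ)/def2-SVP is the value at B3LYP/def2-SVP plus 7.6 kcal/mol, give or take 2.5 kcal/mol, that span's farthest reach from its median; the margin is on the shift between the two levels alone, not on how accurate either level is. For this step the rule yields -2.1 kcal/mol plus 7.6 kcal/mol, that is 5.5 kcal/mol, where B3LYP-D3(BJ)/def2-SVP gives 4.4 kcal/mol, a gap of 1.1 kcal/mol, inside the margin. Oxidised sulfur needs a larger basis than def2-SVP. With the geometries unchanged, a better level, ωB97M-V/def2-TZVP, gives this step a reaction energy of +13.7 kcal/mol.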